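`Oc1c[c:1]([CH2:5]Cc2ccccc2)[c:6](-[c:8]2[cH:9]cc(CCc3ccccc3)c[c:10]2[OH:4])[cH:2]c1`

I start at the hydroxy group at the left end of the drawing. It sits on a benzene ring, and C6 lies straight across that ring from it. I step around the ring to C1, where a chain runs off to a phenyl ring. I return to C6 and cross to C8 on the second benzene ring. That ring has its own chain, ending in another phenyl ring, straight across from C8. So the moving part is C8-C6.

No bond forms or breaks: this is the passage of two joined aromatic rings through one plane.

Next to the axis, C9 bears a hydrogen, C10 bears a hydroxy group, C2 bears a hydrogen and C1 bears a methylene carbon.

Both geometries and energies come from a neural network potential, OrbMol v2.

The forecaster first judged the named flat form the easier of the two flat passages, as each substituent met a hydrogen across the bond and no substituent had to pass another. It took the contact between the chain methylene and its hydrogen as the main cost, much like a methyl group sliding past an ortho hydrogen. It rated the hydroxyl contact as milder, as oxygen is small and its hydrogen can point away. It supposed that both bonds would splay outward and that the rings would bend a little to ease the contacts. It also credited the starting form with some help from the hydroxyl hydrogen leaning toward the pi face of the other ring and from dispersion with the folded chain, both lost when flat, and this nudged its barrier up. For the start, it reasoned that the ortho groups pushed the rings well out of plane while conjugation held them back from a full right angle.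

Now I follow the calculated path. At the top C10 faces C2 and C9 faces C1. At the top the angle between the two ring planes comes to 0°; it is about 75° at the outset and about 75° at the finish. The dihedral angle C10-C8-C6-C1 measures 180° at the top.

I check both edges next. At the top, where C10 meets C2, O4···H2 is down to 1.92 Å. On the edge where C9 faces C1, the closest contact at the top is H9···H5 at 1.73 Å.

Then I read the bond and its angle. At the top C8-C6 is 1.51 Å; it is 1.49 Å at the outset and 1.49 Å at the finish. The angle C10-C8-C6 reads 125° at the top, against 121° at the outset and 121° at the finish.

Energy comes next.

Energies are gas-phase electronic energy, counted from the starting form.

I find a barrier of 15.7 kcal/mol.

The barrier comes from one starting conformer.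

The second minimum sits 1.0 kcal/mol above the first. From there I get a return barrier of 14.7 kcal/mol.

The potential approximates ωB97M-V with def2-TZVPD.

Now I hold my two verdicts against the forecast. The forecast of 9.0 kcal/mol for the barrier turned out 6.7 kcal/mol too low. On the twist at the start the forecaster offered 66°, which is about 9° too narrow.

The passage with C10 facing C1 was not computed.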